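What happens to the bonds when these two molecules meet, and how high is the barrier on the way to the ring?

Let us take it slowly, starting at the reactant end with the reaction as drawn: `Clc1ccc([C:4]#[N+:9][S-:3])cc1.CO[CH:7]=[CH2:1]>>CO[C@@H:7]1[S:3][N:9]=[C:4](c2ccc(Cl)cc2)[CH2:1]1`. As drawn, from left to right, this step is a 1,3-dipolar cycloaddition of a nitrile sulfide to an alkene.

Look at the left-hand molecule. Its reacting part is a chain of three atoms. C4 carries the benzene ring with its chlorine, a triple bond joins C4 to N9, and a single bond joins N9 to S3. The formal charges are plus on N9 and minus on S3. Now the second molecule. C7 carries the methoxy group, and a double bond joins C7 to C1, the methylene end.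

Next, read the right-hand side. The drawn product holds a five-membered ring. In it, C4 is bonded to C1, S3 is bonded to C7, and N9 stays joined to both C4 and S3. The methoxy group stays on C7, and the benzene ring stays on C4. Two bonds form, C4-C1 and S3-C7. C1-C7 drops to a single bond. C4-N9 is drawn as a triple bond on the left and as a double bond on the right.

Two conventions are needed for what comes next. By bond order is meant the Wiberg bond order in the IAO basis. Also, unless something else is named, an energy here is an electronic energy at B3LYP-D3(BJ)/def2-SVP in the gas phase, and a barrier is counted from the complex of the two partners.

Now look at the pair C4 and C1 and the pair S3 and C7, the atoms of the two new bonds. 1% into the stretch of the path in which the bonds change, the electronic energy at B3LYP-D3(BJ)/def2-SVP in the gas phase stands at 7.9 kcal/mol above the complex of the two partners; C4-C1 is 2.68 Å long (bond order 0.06), S3-C7 is 3.24 Å long (0.05).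

Where does the transition state lie? The transition state lies at 27% of the stretch of the path in which the bonds change. Judged by how far the bond changes have come, the transition state is early. The climb to that point comes out as an 11.6 kcal/mol barrier in electronic energy above the complex of the two partners at B3LYP-D3(BJ)/def2-SVP in the gas phase. Beside it stands a 14.9 kcal/mol barrier in electronic energy above the complex of the two partners at ωB97M-V/def2-TZVP//B3LYP-D3(BJ)/def2-SVP in the gas phase.

Do the two new bonds change in one stage or one after the other? Along the path the bonds change in one stage. Bond by bond, C4-C1 reaches half of its change at 38% of the stretch of the path in which the bonds change, and S3-C7 reaches half of its change at 54% of that stretch.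

Now return to C4-C1 and S3-C7 once more, near the close of the stretch. 97% into the stretch of the path in which the bonds change, the electronic energy at B3LYP-D3(BJ)/def2-SVP in the gas phase stands at 29.1 kcal/mol below the complex of the two partners; C4-C1 is 1.53 Å long (bond order 0.98), S3-C7 is 2.10 Å long (0.81). The point at 97% of that stretch is not the path's end: its energy stands 6.0 kcal/mol above the minimum at the product end of the path. The calculation gives a reaction energy of -35.1 kcal/mol in electronic energy between the minima at the two ends of the path at B3LYP-D3(BJ)/def2-SVP in the gas phase. With the geometries unchanged, a better level, ωB97M-V/def2-TZVP, gives this step a reaction energy of -45.2 kcal/mol.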